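Question: for the rearrangement `c1cncc(-[c:9]2cc[c:11]([O:3][CH2:6][CH:8]=[CH2:4])[cH:10][cH:5]2)c1>>C1=C[C:9](c2cccnc2)=[CH:5][C@@H:10]([CH2:4][CH:8]=[CH2:6])[C:11]1=[O:3]`, how far does the computed barrier differ among the levels applied to one set of optimised geometries?

Answer. The reactant `[CH2:4]=[CH:8][CH2:6][O:3][c:11]1cc[c:9](-c2cccnc2)[cH:5][cH:10]1` is an ether. O3 links the ring carbon C11 to the methylene carbon C6 of an allyl group, and C6 is joined to C8, which carries the terminal double bond to C4. Next to C11 in the benzene ring stands C10, which bears a hydrogen. Beyond C10 comes C5, also with a hydrogen, and then C9, the carbon that carries the pyridyl ring. The product `[CH2:6]=[CH:8][CH2:4][C@@H:10]1[CH:5]=[C:9](c2cccnc2)C=C[C:11]1=[O:3]` has a carbonyl group at C11 and the allyl group on C10, now a stereocentre with four single bonds.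

From these two drawings the changes can be read off. C10-C4 forms and O3-C6 breaks. C11-O3 rises to a double bond, and so does C6-C8. C8-C4 drops to a single bond. The allyl group is thus turned end for end: the carbon that was its terminus is now bound to the ring, and the carbon that was bound to oxygen is the new terminus. The benzene ring of the reactant appears in the product as a cyclohexadienone.

At the saddle point, six of the labelled atoms, O3, C6, C8, C4, C10 and C11, form a ring, and its shape is boat. C5 and C9 stand outside this ring, as does the bond C5-C9.

The saddle point and the minima on both sides were optimised at B3LYP-D3(BJ)/def2-SVP in the gas phase; each of the other levels is a single point on those geometries. On the convention for what comes next: unless something else is named, an energy here is an electronic energy at B3LYP-D3(BJ)/def2-SVP in the gas phase, and a barrier is counted from the reactant at its lowest located minimum.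

What is open? What does the dispersion term do to the barrier? What does a change of basis set do, with the same functional and dispersion term? What does the change to the remaining level do? And how high is the barrier at each level?

The shifts come before the barriers. For the dispersion term, at B3LYP-D3(BJ)/def2-SVP, in electronic energy, the D3(BJ) dispersion term lowers the barrier, counted from the reactant at its lowest located minimum, by 3.0 kcal/mol. With the other basis set, in electronic energy in the gas phase, the change from B3LYP-D3(BJ)/def2-SVP to B3LYP-D3(BJ)/6-31G(d)//B3LYP-D3(BJ)/def2-SVP lowers the barrier, counted from the reactant at its lowest located minimum, by 1.6 kcal/mol. For the remaining level, in electronic energy in the gas phase, the change from B3LYP-D3(BJ)/def2-SVP to ωB97X-D/6-311+G(d,p)//B3LYP-D3(BJ)/def2-SVP raises the barrier, counted from the reactant at its lowest located minimum, by 5.2 kcal/mol.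

Now the barriers themselves: on the geometries optimised at B3LYP-D3(BJ)/def2-SVP, the saddle point's and those of the minima on both sides, the barrier in electronic energy above the reactant at its lowest located minimum in the gas phase comes to 38.2 kcal/mol at B3LYP-D3(BJ)/def2-SVP, 41.3 kcal/mol at B3LYP/def2-SVP, 36.7 kcal/mol at B3LYP-D3(BJ)/6-31G(d) and 43.5 kcal/mol at ωB97X-D/6-311+G(d,p).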